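`CC[C@@H:5](C)[C:8](=O)[N:4]=[N+:1]=[N-:9]`

Which of C5-N4, C5-C8 and N4-N1 are made and which are broken in `CC[C@@H:5](C)[C:8](=O)[N:4]=[N+:1]=[N-:9]>>CC[C@@H:5](C)[N:4]=[C:8]=O.[N:1]#[N:9]`?

As drawn, from left to right, this step is a Curtius rearrangement.

C5-N4 forms, while C5-C8 and N4-N1 break. Two bonds are lost and one is made, and in the same step C8-N4 and N1-N9 each change their order.

What is the reactant? It is a single molecule, an acyl azide. C8 is a carbonyl carbon, double-bonded to its oxygen and single-bonded to C5 and N4. The azide chain runs from N4 through N1 to N9. N4 is joined to C8 by a single bond and to N1 by a double bond. N1 carries the formal positive charge, and N9, at the end of the chain, carries the formal negative charge.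

What sits at C5? This carbon is a stereocentre bearing a hydrogen, a methyl group and an ethyl group, and its fourth bond goes to C8. These three substituents stay on C5 from reactant to product.

What becomes of the azide chain? N4-N1 breaks, and N1 and N9 leave as a separate molecule, dinitrogen, in which N1-N9 rises to a triple bond.

What is new in the other product? It is an isocyanate. C5-N4 now joins the carbon skeleton to nitrogen, and C8-N4 rises to a double bond, so C8 bears two double bonds, one to N4 and one to its oxygen. Neither product carries a formal charge. The stereo mark at C5 is drawn the same on both sides, with N4 in the position that C8 occupied.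

Electronic energies in the gas phase, barriers from the reactant at its lowest located minimum; both levels on geometries from B3LYP-D3(BJ)/def2-SVP. This step's barrier is 34.0 kcal/mol at B3LYP/def2-SVP and 34.0 kcal/mol at B3LYP-D3(BJ)/def2-SVP: it moves by 0.0 kcal/mol. In its class, 203 steps computed alike, the same change comes to +0.3 kcal/mol in the median and to between -0.2 kcal/mol and +0.6 kcal/mol in eight of ten: this step lies inside that span. Between B3LYP/def2-SVP and B3LYP-D3(BJ)/def2-SVP the class's median move is small, +0.3 kcal/mol: on a next step of this class computed alike it is the allowance that counts: 0.5 kcal/mol around the barrier at B3LYP/def2-SVP with the median added, as in eight of ten or more of these steps. Tried on this step: 34.3 kcal/mol expected, 34.0 kcal/mol found at B3LYP-D3(BJ)/def2-SVP: off by 0.3 kcal/mol, inside the allowance. On the same geometries the more reliable ωB97M-V/def2-TZVP gives this step a barrier of 26.1 kcal/mol.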